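`C[C:8]1=[C:3](F)[CH2:9][O:4][S@@:7](=O)[CH2:2]1>>C[C:8]([C:3](F)=[CH2:9])=[CH2:2].O=[S:7]=[O:4]`

`COC(=O)[C:3]1=[C:8](C)[CH2:2][S@@:7](=O)[O:4][CH2:9]1>>COC(=O)[C:3]([C:8](C)=[CH2:2])=[CH2:9].O=[S:7]=[O:4]`

Each of the two reactions drawn here, read from left to right, is a retro-hetero-Diels-Alder loss of sulfur dioxide from a sultine to a diene.

Apart from the opposite handedness drawn at S7, which is arbitrary because both enantiomers of each sultine react alike, one thing separates the two drawings: C3 carries a fluorine atom in the fluoro member and a methyl ester group, attached through its carbonyl carbon, in the methoxycarbonyl member. The rest of the starting sultine is common to both. It is a six-membered ring running C2, S7, O4, C9, C3, C8 and back to C2, with a double bond between C3 and C8 and a methyl group on C8. S7 also carries one oxygen outside the ring. In both members, two ring bonds break, C2-S7 and C9-O4, and no bond forms between atoms that were unconnected. C8-C3 drops to a single bond. C2-C8 rises to a double bond, and so does C3-C9. O4-S7 rises to a double bond as well. The changed group sits directly on C3, a reacting atom. C3 is also bonded to C9, an end of a breaking bond. The products are an open-chain diene, with the methyl group on C8 and the changed group on C3, and sulfur dioxide, made up of S7, O4 and the outer oxygen.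

Two barriers that lie 1.0 kcal/mol or less apart count as too close to call; the barriers are given in electronic energy, in the gas phase; no structure is optimised anew for either level: the geometries are those of B3LYP-D3(BJ)/def2-SVP; either member's barrier starts from the reactant at its lowest located minimum.

The fluoro member comes to a barrier of 26.2 kcal/mol at M06-2X/def2-TZVP, the methoxycarbonyl member to one of 21.2 kcal/mol, a gap of 5.0 kcal/mol with the methoxycarbonyl member as the lower.

At ωB97M-V/def2-TZVP the calculation gives 25.3 kcal/mol for the fluoro member and 20.9 kcal/mol for the methoxycarbonyl member; the methoxycarbonyl member's is the lower by 4.4 kcal/mol.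

Going from M06-2X/def2-TZVP to ωB97M-V/def2-TZVP, the barrier of the fluoro member moves by -0.9 kcal/mol, that of the methoxycarbonyl member by -0.3 kcal/mol; the methoxycarbonyl member's barrier less the fluoro member's makes a gap of -5.0 kcal/mol before the change and of -4.4 kcal/mol after, a move of 0.6 kcal/mol.

For the 306 pairs counted in this class, which 266 reactions make up, the same change of level moves a barrier by 0.4 kcal/mol in the median and a pair's gap by 0.3 kcal/mol, sizes without sign; eight of ten gaps move by 0.5 kcal/mol or less; taken over the 169 pairs whose gap is called at M06-2X/def2-TZVP: the same order at ωB97M-V/def2-TZVP in 156, the other order in none, too close to call in 13; this pair is among those counted.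

Where a further pair of the class comes in, carry the gap over from M06-2X/def2-TZVP to ωB97M-V/def2-TZVP unchanged and allow 0.5 kcal/mol, which covers eight cases of ten; a barrier by itself moves by 0.4 kcal/mol in the median, more than a gap (0.3 kcal/mol) but less than twice as far; these numbers are on the change of level alone, not on how true either level is.

This pair's own move of the gap, 0.6 kcal/mol, lies beyond the 0.5 kcal/mol that covers eight cases of ten; and the order stands: the lower barrier is the methoxycarbonyl member's at M06-2X/def2-TZVP and at ωB97M-V/def2-TZVP.

How often such an estimate holds was counted on some computed cases of the class; for further cases it may hold less often.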